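Only the structures were open to the forecaster, along with the list of bonds that change, the level of theory and the medium. No number of the calculation was open to it. The step as drawn is `C[C@H]1[C@@H](C=O)[C@@H:4]2[N:9]=[N:3][C@@:6]1(C)[N:7]=[N:5]2>>C[C@H]1[C@@H](C=O)[CH:4]=[N:9][N:3]=[C:6]1C.[N:5]#[N:7]`. As drawn, from left to right, this step is a retro-Diels-Alder loss of dinitrogen from the bicyclic adduct of an azine and an alkene.

C4 and C6 are the two bridgeheads of the bicycle, and three bridges run between them: the nitrogen pair N9 and N3, the nitrogen pair N7 and N5, and a pair of ring carbons. Each nitrogen pair is joined by a double bond. C6 bears a methyl group and C4 bears a hydrogen. Of the two bridging carbons, the one bonded to C4 carries the aldehyde group and the one bonded to C6 carries a second methyl group. On the way to the products C6-N7 and N5-C4 break, and N5 and N7 leave as one molecule. C6-N3 rises to a double bond, C4-N9 rises to a double bond, N9-N3 drops to a single bond, and N7-N5 rises to a triple bond. The aldehyde group and both methyl groups stay on the remaining ring.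

The forecaster reasoned that the two breaking bonds would differ. The forecaster argued that the quaternary carbon C6 would hold its nitrogen more weakly than C4 would. A better stabilized centre was expected to develop at C6. On the forecaster's reckoning C6-N7 should therefore be the more advanced bond, stretched noticeably beyond N5-C4 at the saddle point. The forecaster reasoned that the release of dinitrogen would make the step strongly exergonic. The forecaster concluded that the transition state should be early, with the departing nitrogen only partly detached and the ring not yet flattened. The forecaster judged that the bridged bicycle and the conjugation developing in the product should decide the height of the barrier.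

How high is the saddle point, and where do the products lie? The level is ωB97M-V/def2-TZVP//B3LYP-D3(BJ)/def2-SVP in the gas phase and the energies are given in free energy (low modes after Grimme, 1 atm), unless something else is named; a barrier is counted from the reactant at its lowest located minimum. The two sides of the step are separated by a reaction energy of -53.0 kcal/mol in free energy (low modes after Grimme, 1 atm) between the separate, relaxed molecules of the two sides at ωB97M-V/def2-TZVP//B3LYP-D3(BJ)/def2-SVP in the gas phase. The climb to the transition state comes out as a barrier of 11.9 kcal/mol in free energy (low modes after Grimme, 1 atm) above the reactant at its lowest located minimum at ωB97M-V/def2-TZVP//B3LYP-D3(BJ)/def2-SVP in the gas phase. The blind forecast of 22.0 kcal/mol for the barrier in free energy (low modes after Grimme, 1 atm) above the reactant at its lowest located minimum at ωB97M-V/def2-TZVP//B3LYP-D3(BJ)/def2-SVP in the gas phase lies 10.1 kcal/mol over the calculated value.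

The geometry comes next, beginning with the two bonds that break. The path opens with C6-N7 measuring 1.48 Å at the reactant end of the path and N5-C4 measuring 1.47 Å. The optimised saddle point has C6-N7 measuring 1.83 Å at the transition state. The forecast of 2.12 Å for C6-N7 is 0.29 Å longer than the calculated value. At the bridgehead that bears the hydrogen, the same structure has N5-C4 measuring 1.82 Å. The forecast of 2.00 Å for N5-C4 is 0.18 Å longer than the calculated value. C6-N7 at the transition state, 1.83 Å, and N5-C4, 1.82 Å, are about the same.

Lengths alone leave open how far each bond has changed, and bond orders speak to that. The charges are IAO charges and the bond orders are of Wiberg's kind, in the IAO basis, at B3LYP-D3(BJ)/def2-SVP. The breaking bonds show a C6-N7 bond order of 0.54 at the transition state and an N5-C4 bond order of 0.56. Around the remaining ring the structure shows a C6-N3 bond order of 1.26 and a C4-N9 bond order of 1.29. The two nitrogen pairs carry an N7-N5 bond order of 2.35 and an N9-N3 bond order of 1.54. The motion across the saddle point is a single imaginary frequency of 535i cm-1. In that motion, C6-N7 makes up 47% of the stretching of the two breaking bonds in the imaginary mode, and N5-C4 makes up 53% of the stretching of the two breaking bonds in the imaginary mode. Along the path the bonds change in one stage, and along the path C6-N7 and N5-C4 change together. C6-N7 stands at 44% of its change in bond order at the transition state, and N5-C4 stands at 43% of its change in bond order. C6-N7 and N5-C4 are about equally far along at the transition state. On average the two breaking bonds stand at 43% of their change in bond order at the transition state. As for the place of the saddle point on the path, the blind forecast that the transition state would be early does not hold: the transition state is central.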